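`O1C(=C([C@@H](c2c1[nH]nc2-c1ccc2c(cccc2)c1)c1[c:9]c(ccc1O)OC[CH:2]=[CH2:8])C#N)N`

Bonds to track here, C2-C9 and C8-C2, read off this drawing: `O1C(=C([C@@H](c2c1[nH]nc2-c1ccc2c(cccc2)c1)c1[c:9]c(ccc1O)OC[CH:2]=[CH2:8])C#N)N>>c12cc(ccc2cccc1)-c1n[nH]c2OC(N)=C(C#N)[C@H](c3c(ccc4[c:9]3[C@H:2]([CH2:8])CO4)O)c21`. C2-C9 forms. C8-C2 becomes single. As drawn, no bond breaks. Read left to right, the step is a five-membered ring closure by an aryl radical onto an allyl group.

Now who sits where. C9 is the ring carbon with the open valence in the reactant. Its two ring neighbours are the carbon carrying the allyl ether oxygen and the carbon carrying the cyano-substituted ring system. C2 is the inner alkene carbon, bonded to the methylene next to that oxygen, and C8 is the terminal methylene. In the product C2 is bonded to C9, and C8 carries the open valence outside the new ring.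

Open questions for later me: how far apart are C2 and C9 at the transition state? What does C8-C2 look like there? How large is the barrier, and where does the step finish?

Forming bond: the transition state has a C2-C9 distance of 2.30 Å at the transition state, and the product has C2-C9 at 1.53 Å in the path's last minimum. The alkene bond gives three pictures: C8-C2 measuring 1.32 Å in the path's first minimum, C8-C2 measuring 1.34 Å at the saddle and C8-C2 measuring 1.48 Å at the product end of the path.

On to the energies. A neural network potential named OrbMol v2 supplied the geometries and energies. For everything below, counting starts at the minimum at the start of the path, with gas-phase electronic energy. The ring closure carries a 2.3 kcal/mol barrier. For the overall step, the computation yields a reaction energy of -32.5 kcal/mol between the minima at either end. The path was followed from one starting conformer. The potential mimics ωB97M-V in def2-TZVPD.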